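`C[C:7](=[O:5])[N:1](c1ccc(C(F)(F)F)cc1)[SiH3:3]`

The bond to be made is Si3-O5 and the bond to be broken is Si3-N1, in the step `C[C:7](=[O:5])[N:1](c1ccc(C(F)(F)F)cc1)[SiH3:3]>>C/[C:7]([O:5][SiH3:3])=[N:1]\c1ccc(C(F)(F)F)cc1`.

The step drawn here, read from left to right, is a 1,3-shift of a silyl group from nitrogen to oxygen.

What is the molecule on the left? It is an amide with a silyl group on its nitrogen. C7 is the carbonyl carbon: it carries a methyl group, a double bond to O5 and a single bond to N1. N1 has three single bonds, to C7, to Si3 and to a benzene ring. That ring bears a trifluoromethyl group para to N1. Si3 carries three hydrogens, and N1 is its fourth neighbour.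

What is the molecule on the right? It is a silyl imidate, an isomer of the amide. O5 now links C7 and Si3 through two single bonds, and Si3 has O5 as its fourth neighbour beside its three hydrogens. N1 has two neighbours, C7 and the ipso carbon of the ring.

What becomes of the two bonds between these three heavy atoms of the amide core? N1-C7 rises to a double bond. C7-O5 drops to a single bond.

How is the new double bond drawn? The aryl ring on N1 and the methyl group on C7 stand on one side of it. O5 stands on the other side, opposite the ring.

One set of geometries, optimised at B3LYP-D3(BJ)/def2-SVP, serves both levels; each reaction energy is taken between the reactant and the product, each at its lowest located minimum; electronic energies in the gas phase are used throughout.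

At B3LYP/def2-SVP this step's reaction energy is -0.4 kcal/mol; at B3LYP-D3(BJ)/def2-SVP it is 1.7 kcal/mol; the shift is +2.1 kcal/mol; the two levels give the reaction energy opposite signs.

Over 198 counted steps of this class, the median shift is +1.9 kcal/mol and eight of ten fall between +1.0 kcal/mol and +3.6 kcal/mol; this step, one of those counted, lies inside that span.

For a further step of this class, add 1.9 kcal/mol to the value at B3LYP/def2-SVP, and the result estimates that step's reaction energy at B3LYP-D3(BJ)/def2-SVP, with a margin of 1.7 kcal/mol, as far as that span reaches from the median; the margin tells how well the one level can stand in for the other in this class, not how accurate either is.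

Applied to this step, the rule turns -0.4 kcal/mol into 1.5 kcal/mol (plus 1.9 kcal/mol); the calculation at B3LYP-D3(BJ)/def2-SVP has 1.7 kcal/mol, 0.2 kcal/mol away, inside the margin.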